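Two groups sit on the tetrazole ring in this reaction: `COc1ccc(-[c:1]2[n:8][n:4][n:6](C)[n:2]2)cc1>>COc1ccc([C:1]#[N+:2][N-:6]C)cc1.[N:8]#[N:4]`. As drawn, from left to right, this step is a loss of dinitrogen from a 2-substituted tetrazole to a nitrile imine. The ring is five-membered, with one carbon and four nitrogens, and the drawing puts no formal charge on it. C1, the ring carbon, carries a para-methoxyphenyl group, and its neighbours in the ring are N8 and N2. The methyl group stands on N6, which lies between N2 and N4. N4 and N8 carry no substituent and are bonded to each other. Two bonds break: C1-N8 and N6-N4. The two nitrogens N8 and N4 leave as dinitrogen, in which N4-N8 is drawn as a triple bond. The other product is an open chain running through C1, N2 and N6, with the aryl group at the C1 end and the methyl group at the N6 end. C1-N2 is drawn as a triple bond in that chain. N2 has a formal positive charge and N6 a formal negative charge. Every barrier is taken from the reactant at its lowest located minimum; the barriers told here are electronic energies, all at B3LYP-D3(BJ)/def2-SVP; the geometries are those optimised in the gas phase, and a solvent model enters by single-point energies on them. The barrier of this step is 44.0 kcal/mol in the gas phase, 45.7 kcal/mol in a conductor-like polarizable continuum model of toluene: the change of medium shifts the barrier by +1.7 kcal/mol. Among the steps counted for the class, 274 in all, the barrier shifts by a median of +1.7 kcal/mol, in eight of ten steps by +0.6 kcal/mol to +2.0 kcal/mol; this step belongs to those counted and lies within that span. When a further step of the class is taken up, to get the barrier in the conductor-like model of toluene, add 1.7 kcal/mol to the one in the gas phase; the margin that goes with the estimate is 1.1 kcal/mol (so far does the span reach from its median); the margin takes up the spread of the shift: how near a continuum model comes to a real solvent is another matter; the margin of this class is larger than half of its median shift (1.1 kcal/mol against 1.7 kcal/mol): in eight of ten counted steps the barrier shifts the same way, by +0.6 kcal/mol at one end and +2.0 kcal/mol at the other. For the step at hand, 44.0 kcal/mol plus 1.7 kcal/mol gives 45.7 kcal/mol, the very value computed in the conductor-like model of toluene, to the tenth; the barrier in the gas phase, left as it is, lies 1.7 kcal/mol from the value computed in the conductor-like model of toluene.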